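Start with what sits on the reacting atoms. In the diazo compound `CN(C)C(=O)[CH:7]=[N+:9]=[N-:3]` the carbon C7 carries one hydrogen and the carbonyl of a dimethylamide group, and it is joined to the nitrogen chain N9, N3. In the alkyne `N#C[C:2]#[C:5]C#N` both carbons, C2 and C5, carry a cyano group. The product is `CN(C)C(=O)[C@H:7]1[N:9]=[N:3][C:5](C#N)=[C:2]1C#N`. Two bonds form: C7-C2 is a new bond, and N3-C5 is a new bond. The alkyne bond C2-C5 drops to a double bond, and C7-N9 drops to a single bond. The reacting atoms form a ring of five atoms at the saddle point, in the s-cis shape.

The forecaster reasoned that the two cyano groups would make the alkyne an excellent acceptor. It reasoned that C7 would be the nucleophilic end of the diazo unit, and that the amide would damp this only mildly. The forecaster thought that both partners would need little bending on the way up, so it expected a barrier somewhat above that of a diazo carbon without the amide. For the reaction energy, the forecaster argued that trading pi bonds for two new sigma bonds in an unstressed ring should release a great deal of energy.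

Now to the energies, and first the convention: unless something else is named, an energy here is an electronic energy at ωB97M-V/def2-TZVP on geometries from B3LYP-D3(BJ)/def2-SVP in the gas phase, and a barrier is counted from the separated molecules. For this saddle point the calculation finds a 10.7 kcal/mol barrier in electronic energy above the separated molecules at ωB97M-V/def2-TZVP//B3LYP-D3(BJ)/def2-SVP in the gas phase. On the height of that climb, the blind forecast of 12.0 kcal/mol for the barrier in electronic energy above the separated molecules at ωB97M-V/def2-TZVP//B3LYP-D3(BJ)/def2-SVP in the gas phase came out 1.3 kcal/mol too high, which counts as a hit. The blind forecast of -58.0 kcal/mol for the reaction energy in electronic energy between the separate, relaxed molecules of the two sides at ωB97M-V/def2-TZVP//B3LYP-D3(BJ)/def2-SVP in the gas phase came out 7.9 kcal/mol too low.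

The same saddle point can be quoted in other kinds of energy. With the vibrations at rest counted in, going from electronic energy to electronic energy with zero-point energy at B3LYP-D3(BJ)/def2-SVP in the gas phase moves the barrier, counted from the separated molecules, by 0.9 kcal/mol, which counts as about the same. The enthalpy of activation is the heat content of the transition state minus that of the starting molecules, thermal energy included. Here going from electronic energy to enthalpy at B3LYP-D3(BJ)/def2-SVP in the gas phase moves the barrier, counted from the separated molecules, by 0.3 kcal/mol, which counts as about the same. The free energy is another matter: going from electronic energy to free energy (harmonic, 1 atm) at B3LYP-D3(BJ)/def2-SVP in the gas phase raises the barrier, counted from the separated molecules, by 12.0 kcal/mol. That gives a 22.7 kcal/mol barrier in free energy (harmonic, 1 atm) above the separated molecules at ωB97M-V/def2-TZVP//B3LYP-D3(BJ)/def2-SVP in the gas phase. Treating the low modes after Grimme, one gets a 23.5 kcal/mol barrier in free energy (low modes after Grimme, 1 atm) above the separated molecules at ωB97M-V/def2-TZVP//B3LYP-D3(BJ)/def2-SVP in the gas phase. What remains is the standard state, and with harmonic modes the computed value is a 20.8 kcal/mol barrier in free energy (harmonic, 1 M) above the separated molecules at ωB97M-V/def2-TZVP//B3LYP-D3(BJ)/def2-SVP in the gas phase.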